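Which groups sit on the reacting atoms? As drawn, partner A is `[CH2-:8]/[N+:6](C)=[CH:2]/C#N`, which bears C2, N6 and C8, and partner B is `[CH2:3]=[CH:1]C(=O)C(F)(F)F`, which bears C1 and C3. In partner A the positively charged N6 carries a methyl group and lies between two carbons: C8, a methylene end with the formal negative charge, and C2, which bears the cyano group. In partner B, C3 is a methylene end, and C1 is bonded to the carbonyl carbon of the trifluoroacetyl group.

Which bonds must change? C2-C1 forms and C8-C3 forms. No bond breaks. The product `C[N:6]1[CH2:8][CH2:3][C@@H:1](C(=O)C(F)(F)F)[C@H:2]1C#N` holds a five-membered ring. C1-C3 drops to a single bond, and C2-N6 drops to a single bond as well.

What would one expect from the structures alone? The forecaster reasoned that C8 should be the most nucleophilic carbon of the ylide, because the cyano group would draw charge away from C2. It thought that C3 would be the natural site of attack on the alkene. The forecaster concluded that C8-C3 should be clearly shorter and further toward its product value at the saddle point, while C2-C1 would join two substituted carbons and would trail. The forecaster argued that two such reactive partners should give a low barrier above a complex already stabilised.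

How long are the forming bonds at the endo saddle point, where the carbonyl of the trifluoroacetyl group is s-cis to the C1-C3 double bond? In the optimised structure, C2-C1 at the transition state, 2.81 Å, is longer than C8-C3, 2.45 Å. The blind forecast of 2.55 Å for C2-C1 at the transition state is 0.26 Å shorter than the calculated value. For the methylene pair, the forecast of 2.15 Å for C8-C3 is 0.30 Å shorter than the calculated value.

How far has each bond come? A word on definitions: the charges are IAO charges and the bond orders are of Wiberg's kind, in the IAO basis, at B3LYP-D3(BJ)/def2-SVP. By that count C2-C1 stands at 2% of its change in bond order at the transition state, and C8-C3 stands at 7% of its change in bond order. On the sequence, the blind forecast that C8-C3 would be further along than C2-C1 at the transition state does not hold: at the transition state, C8-C3 and C2-C1 are about equally far along.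

Where between the two ends does this point lie? The saddle point is early.

Which partner gives electrons? The fragment charges say that partner A has given up 0.19 e of charge at the transition state.

How high is the barrier? As a convention, what follows is electronic energy with zero-point energy at ωB97M-V/def2-TZVP on geometries from B3LYP-D3(BJ)/def2-SVP in the gas phase wherever nothing else is named, with each barrier counted from the complex of the two partners. The calculation finds a barrier of 0.4 kcal/mol in electronic energy with zero-point energy above the complex of the two partners at ωB97M-V/def2-TZVP//B3LYP-D3(BJ)/def2-SVP in the gas phase. The blind forecast of 7.0 kcal/mol for the barrier in electronic energy with zero-point energy above the complex of the two partners at ωB97M-V/def2-TZVP//B3LYP-D3(BJ)/def2-SVP in the gas phase lies 6.6 kcal/mol over the calculated value.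

Where does the step end? The ring is reached with a -46.5 kcal/mol reaction energy in electronic energy with zero-point energy between the minima at the two ends of the path at ωB97M-V/def2-TZVP//B3LYP-D3(BJ)/def2-SVP in the gas phase.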